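One bond has to be made and one broken in `CCOC/[C:1]([CH2:4]OCC)=[O+:3]/[O-:8]>>CCOC/[C:1](=[CH:4]\OCC)[O:3][OH:8]`: H4-O8 forms and H4-C4 breaks. The step drawn here, read from left to right, is a 1,4-shift of a hydrogen from the syn alkyl group of a carbonyl oxide to its end oxygen. The reactant, `CCOC[C:1]([CH2:4]OCC)=[O+:3][O-:8]`, is a neutral carbonyl oxide whose reacting unit runs from C1 through O3 to the terminal O8. C1 is joined to O3 by a double bond; O3 carries the formal positive charge and O8 the formal negative charge. C1 also bears two ethoxymethyl groups, each a methylene carbon with an ethoxy group on it. The methylene carbon of one of them is C4, the syn carbon of the shift, drawn on the same side of the C1-O3 double bond as O8. C4 is attached to C1 by a single bond and carries H4, a second hydrogen and the ethoxy group. The product, `CCO/[CH:4]=[C:1](\COCC)[O:3][OH:8]`, is a neutral vinyl hydroperoxide. The former H4 is now bound to O8, which with O3 forms a hydroperoxy group on C1. C4-C1 rises to a double bond, C1-O3 drops to a single bond, and both formal charges are gone. C4 now bears one hydrogen and the ethoxy group, drawn cis to the remaining ethoxymethyl group on C1. In this class one molecule passes through the saddle point; level, geometries and harmonic frequencies: B3LYP-D3(BJ)/def2-SVP; an ideal gas, 298.15 K, 1 atm; barriers count from the reactant at its lowest located minimum. To the electronic barrier are added the changes in zero-point energy and thermal enthalpy and the entropy term, which is minus the temperature times the change in entropy. This step's barrier is 15.7 kcal/mol in electronic energy and 12.9 kcal/mol in free energy: a correction of -2.8 kcal/mol. In the 52 steps counted for this class the median correction is -2.5 kcal/mol, four in five from -3.5 kcal/mol to -2.1 kcal/mol; this step's correction lies inside that range. An estimate for a further step of the class: its electronic barrier with 2.5 kcal/mol taken off, give or take 1.0 kcal/mol; at least four counted steps in five bear that out. 15.7 kcal/mol less 2.5 kcal/mol leaves 13.2 kcal/mol; computed: 12.9 kcal/mol; the gap, 0.3 kcal/mol, lies inside the margin.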